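Which bonds have to be made and which broken to get from one side to the other in `O=[C:5]=[CH2:1].C[C:2]#[C:6]c1ccco1>>C[C:2]1=[C:6](c2ccco2)[C:5](=O)[CH2:1]1`?

The step drawn here, read from left to right, is a [2+2] cycloaddition of a ketene with an alkyne to a cyclobutenone.

Two bonds have to be made and none broken outright. C1-C2 forms between the methylene end of the ketene and the alkyne carbon that carries the methyl group. C5-C6 forms between the central ketene carbon, which carries the oxygen as a carbonyl, and the alkyne carbon that carries the furan ring, joined through the furan carbon next to the ring oxygen. C1-C5, a double bond in the ketene, drops to a single bond. C2-C6, a triple bond in the alkyne, is a double bond in the product. C1 carries two hydrogens and no other group, and neither alkyne carbon carries a hydrogen. The four carbons C1, C2, C6 and C5 make up the four-membered ring of the product, with C5 as its ketone carbon.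

The zero of every barrier is the separated molecules; the geometries are those optimised in the gas phase, and a solvent model enters by single-point energies on them; the level is B3LYP-D3(BJ)/def2-SVP throughout, and the kind of energy is electronic. For this step the calculation gives a barrier of 21.9 kcal/mol in the gas phase and of 20.9 kcal/mol in a conductor-like polarizable continuum model of toluene, a shift of -1.0 kcal/mol with the change of medium. With 102 steps of this class counted, the barrier shifts by a median of -0.9 kcal/mol, in eight of ten steps by -1.5 kcal/mol to -0.2 kcal/mol; this step belongs to those counted and lies within that span. If a further step of this class is in question, take 0.9 kcal/mol off the value in the gas phase, and the result estimates that step's barrier in the conductor-like model of toluene; the margin on that is 0.7 kcal/mol (so far does the span reach from its median); the margin takes up the spread of the shift: how near a continuum model comes to a real solvent is another matter; at 0.7 kcal/mol the margin is over half of the median's 0.9 kcal/mol: the rule says which way the barrier shifts rather than how far. For the step at hand, 21.9 kcal/mol less 0.9 kcal/mol gives 21.0 kcal/mol; the barrier computed in the conductor-like model of toluene is 20.9 kcal/mol, a distance of 0.1 kcal/mol, inside the margin; with nothing taken off the gap would be 1.0 kcal/mol.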